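A blind forecast starts from the drawn structures and from the list of bonds that change. Every energy, length and charge of the calculation lies out of its sight. The step as drawn is `C[N@@H+:6](c1ccc(Br)cc1)[BH3-:9].[CH2:1]=[O:5]>>C[N:6](c1ccc(Br)cc1)[BH2:9].[CH3:1][OH:5]`.

The step drawn here, read from left to right, is a transfer of two hydrogens from an amine borane to a carbonyl group. Partner A is `[BH3-:9][N@@H+:6](C)c1ccc(Br)cc1`, which bears N6, H9, H6 and B9, and partner B is `[CH2:1]=[O:5]`, which bears C1 and O5. In partner A, N6 bears a methyl group, a para-bromophenyl ring, H6 and B9, and B9 bears H9 and two further hydrogens. N6 carries the formal positive charge and B9 the formal negative charge. In partner B, C1 and O5 are joined by a double bond. H9 must leave B9 for C1, and H6 must leave N6 for O5. Thus H6-O5 and H9-C1 form, H6-N6 and B9-H9 break, and C1-O5 drops to a single bond.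

The forecaster reasoned that the aryl ring and its bromine would make H6 more acidic, and that this should help the proton transfer to O5. It expected the same aryl group to leave the hydrogens on boron less hydridic, which would slightly hinder the transfer of H9. Partner B should be an unhindered and electrophilic carbonyl compound, so the approach of H9 to C1 should cost little. The forecaster concluded that these effects would settle into one figure for the barrier above the complex of the two partners. The forecaster pictured H9 roughly midway between B9 and C1 at the transition state. The forecaster reasoned that H6 would stay close to N6, with O5 accepting it late. The forecaster guessed one common length for H9-C1 and H6-O5. It judged the transition state to lie toward the reactants for H6 and toward the products for H9, and it concluded that the saddle point would be central overall.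

The calculation now takes up these questions one at a time, beginning with the energy. The setting, unless another is named: electronic energy, PBE0-D3(BJ)/def2-TZVP//B3LYP-D3(BJ)/def2-SVP, the gas phase, with a barrier measured from the complex of the two partners. For the climb to the saddle point, the calculation gives a barrier that comes to 6.0 kcal/mol in electronic energy above the complex of the two partners at PBE0-D3(BJ)/def2-TZVP//B3LYP-D3(BJ)/def2-SVP in the gas phase. The blind forecast of 22.0 kcal/mol for the barrier in electronic energy above the complex of the two partners at PBE0-D3(BJ)/def2-TZVP//B3LYP-D3(BJ)/def2-SVP in the gas phase proved 16.0 kcal/mol too high. The far end of the path lies at a -24.3 kcal/mol reaction energy in electronic energy between the minima at the two ends of the path at PBE0-D3(BJ)/def2-TZVP//B3LYP-D3(BJ)/def2-SVP in the gas phase. Reshaping the two partners for the saddle point has its price. The electronic distortion energy of partner A at B3LYP-D3(BJ)/def2-SVP in the gas phase, 17.4 kcal/mol, is larger than that of partner B, 11.6 kcal/mol. Against this cost stands an electronic interaction energy of -34.1 kcal/mol between the two distorted partners at the transition state at B3LYP-D3(BJ)/def2-SVP in the gas phase. Turning to the frontier orbitals of the separate partners, the gap from the HOMO of partner A to the LUMO of partner B at B3LYP-D3(BJ)/def2-SVP, 5.7 eV, is smaller than the gap from the HOMO of partner B to the LUMO of partner A at B3LYP-D3(BJ)/def2-SVP, 6.3 eV.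

The geometry comes next. The optimised saddle point has H9-C1 at 1.40 Å at the transition state. The forecast of 1.40 Å for H9-C1 proved exactly right, which counts as a hit. The bond from H6 to oxygen appears in the same structure as H6-O5 at 1.40 Å. The forecast of 1.40 Å for H6-O5 proved exactly right, which counts as a hit. On the breaking side, the path opens with H6-N6 at 1.03 Å at the reactant end of the path and B9-H9 at 1.22 Å. The saddle point then has H6-N6 at 1.12 Å at the transition state and B9-H9 at 1.37 Å. The motion across it is a single imaginary frequency of 580i cm-1. Within that motion, of the stretching of the four forming and breaking bonds in the imaginary mode, H9-C1 makes up 46%.

Charge and bonding complete the description of this structure. By bond order is meant the Wiberg bond order in the IAO basis, by charge the IAO charge, at B3LYP-D3(BJ)/def2-SVP. Between the partners, partner A has given up 0.27 e of charge at the transition state, and partner B has taken up 0.27 e of charge at the transition state. Within partner B, O5 shows a charge of -0.36 e on O5 at the reactant end of the path and a charge of -0.54 e on O5 at the transition state. Within partner A, B9 shows a charge of -0.35 e on B9 at the reactant end of the path and a charge of -0.17 e on B9 at the transition state.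

How far has each bond come at the saddle point? H9-C1 stands at 44% of its change in bond order, and B9-H9 stands at 46% of its change in bond order. On the side of the other transferred hydrogen, H6-O5 stands at 24% of its change in bond order, and H6-N6 stands at 24% of its change in bond order. On average the four forming and breaking bonds stand at 35% of their change in bond order. The blind forecast that the transition state would be central does not hold: the saddle point is early.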